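`C[C:4](C)=[N+:9]=[N-:6].C/[CH:3]=[CH:5]/C>>C[C:4]1(C)[N:9]=[N:6][C@H:5](C)[C@H:3]1C`

`C[C:4](C)=[N+:9]=[N-:6].CS(=O)(=O)/[CH:5]=[CH:3]/C>>CS(=O)(=O)[C@@H:5]1[N:6]=[N:9][C:4](C)(C)[C@H:3]1C`

As drawn, from left to right, either reaction is a 1,3-dipolar cycloaddition of a diazo compound to an alkene.

A single group separates the two structures: on C5, the methyl member carries a methyl group where the methylsulfonyl member carries a methylsulfonyl group, its sulfur bonded directly to C5 and bearing two oxygens and a methyl group. Both members share one diazo compound. Its carbon C4 carries two methyl groups and is doubly bonded to the central nitrogen N9, which has a positive formal charge; N9 is joined to the terminal nitrogen N6, which has a negative formal charge. In each alkene the double bond lies between C3 and C5, C3 carries a methyl group, and the substituents on C3 and C5 stand trans across that bond. In both members C4-C3 forms and N6-C5 forms, while C4-N9 drops to a single bond and C3-C5 drops to a single bond. Neither reaction as drawn breaks a bond outright. The varied group stands on C5, an atom that gains a new bond. Each product is a five-membered ring of C4, N9, N6, C5 and C3, with N9 and N6 doubly bonded to each other. In that ring C4 keeps its two methyl groups, and C3 and C5 are stereocentres.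

The numbers compared are electronic energies at B3LYP-D3(BJ)/def2-SVP; one set of geometries, from the gas phase, serves both media; no lower barrier is named where the two lie within 1.0 kcal/mol; either member's barrier starts from the separated molecules.

The methyl member's barrier stands at 12.2 kcal/mol and the methylsulfonyl member's at 2.9 kcal/mol in the gas phase; between the two lies a gap of 9.3 kcal/mol, the methylsulfonyl member being the lower.

In a conductor-like polarizable continuum model of acetonitrile the calculation gives 13.0 kcal/mol for the methyl member and 4.6 kcal/mol for the methylsulfonyl member: the methylsulfonyl member has the lower one, by 8.4 kcal/mol.

Set against the gas phase, the conductor-like model of acetonitrile moves the methyl member's barrier by +0.8 kcal/mol and the methylsulfonyl member's by +1.7 kcal/mol; the methylsulfonyl member's barrier less the methyl member's makes a gap of -9.3 kcal/mol before the change and of -8.4 kcal/mol after, a move of 0.9 kcal/mol.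

Across 120 counted pairs of 137 reactions in this class, the median size of a barrier's move is 0.8 kcal/mol, that of a gap's move 0.5 kcal/mol; 1.1 kcal/mol or less holds for eight of ten gaps; of the 100 pairs whose gap is called in the gas phase, the order is kept in the conductor-like model of acetonitrile by 95, turned round by none and too close to call for 5; this pair is one of those counted.

If a further pair of this class is in question, what the gap is in the gas phase serves as the estimate in the conductor-like model of acetonitrile, and 1.1 kcal/mol is what eight of ten keep within; a barrier by itself moves by 0.8 kcal/mol in the median, more than a gap (0.5 kcal/mol) but less than twice as far; the 1.1 kcal/mol comes from the spread of the gaps' moves and holds nothing of the error of the continuum model.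

The gap of this pair moves by 0.9 kcal/mol, which lies within the 1.1 kcal/mol of eight in ten; the methylsulfonyl member has the lower barrier in the gas phase and in the conductor-like model of acetonitrile alike: the order holds.

How often such an estimate holds was counted on some computed cases of the class; for further cases it may hold less often.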